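`C[C@H:1]1[CH:9]=[CH:2][CH2:3][N:5]=[N:8]1>>C/[CH:1]=[CH:9]\[CH:2]=[CH2:3].[N:5]#[N:8]`

`Fc1c(F)c(F)c([C@@H:1]2[CH:9]=[CH:2][CH2:3][N:5]=[N:8]2)c(F)c1F>>Fc1c(F)c(F)c(/[CH:1]=[CH:9]\[CH:2]=[CH2:3])c(F)c1F.[N:5]#[N:8]`

The two reactions shown share their class: either one, taken from left to right as drawn, is a retro-Diels-Alder loss of dinitrogen from a 3,6-dihydropyridazine to a diene.

The methyl member and the pentafluorophenyl member start from the same ring: six atoms, two of them neighbouring nitrogens joined by a double bond, with one carbon-carbon double bond among the other four. Going round it by the labels, C1 is bonded to N8, N8 to N5, N5 to C3, C3 to C2, C2 to C9, and C9 back to C1. Each left-hand side is that one molecule. Each right-hand side is two molecules: an open-chain diene and dinitrogen.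

The drawing reads the same way for both members. C1-N8 and C3-N5 break, so the ring is gone and the two nitrogens stand as a molecule of their own, with N5-N8 now a triple bond. C1-C9 rises to a double bond, C2-C3 rises to a double bond, and C9-C2 drops to a single bond. The diene chain runs C1, C9, C2, C3, with a double bond at each end.

The one thing changed is the group on C1: a methyl group in the methyl member, a benzene ring carrying five fluorines in the pentafluorophenyl member. On the left-hand side that group sits directly on a carbon whose bond to N8 breaks. On the right-hand side it sits on the same C1, at the end of the diene away from C3, directly on the new C1-C9 double bond.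

Gas phase and electronic energy are common to the four reaction energies; right-hand side less left-hand side, taken between the separate, relaxed molecules of the two sides: that is either member's reaction energy; the four numbers rest on the structures optimised at B3LYP-D3(BJ)/def2-SVP; which member has the lower, that is the more negative, reaction energy is said only for differences above 1.0 kcal/mol.

Taken at M06-2X/def2-TZVP, the reaction energy is -38.2 kcal/mol in the methyl member's case and -41.8 kcal/mol in the pentafluorophenyl member's; the difference comes to 3.6 kcal/mol, and the lower value belongs to the pentafluorophenyl member.

The methyl member has a reaction energy of -37.3 kcal/mol at ωB97M-V/def2-TZVP, the pentafluorophenyl member one of -40.1 kcal/mol: the pentafluorophenyl member is lower in reaction energy by 2.8 kcal/mol.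

On paper, the pentafluorophenyl member's reaction forwards and the methyl member's backwards add up to an exchange, whose energy is the pentafluorophenyl member's reaction energy less the methyl member's.

Between M06-2X/def2-TZVP and ωB97M-V/def2-TZVP the shifts in reaction energy are +0.9 kcal/mol for the methyl member, +1.7 kcal/mol for the pentafluorophenyl member; the difference between the two changes by 0.8 kcal/mol, from -3.6 kcal/mol to -2.8 kcal/mol.

Within the class (315 counted pairs from 253 reactions), this change of level shifts a reaction energy by 1.2 kcal/mol and the difference within a pair by 0.3 kcal/mol, median sizes; in eight pairs out of ten the difference changes by at most 0.6 kcal/mol; a lower member is named at M06-2X/def2-TZVP in 227 pairs; at ωB97M-V/def2-TZVP that member stays lower in 211, gives way in none, and the call is too close in 16; the pairs counted for the class include this pair.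

If a pair is a new one of this class, the difference at ωB97M-V/def2-TZVP can be put equal to the one at M06-2X/def2-TZVP, a rule that is off by 0.6 kcal/mol or less eight times out of ten; the lower member stays the lower in 211 of 227 pairs that can be ranked; single reaction energies are shifted at least twice as much, 1.2 kcal/mol against 0.3 kcal/mol in the median; whether either level is right in itself, these counts do not say.

In this pair the difference changes by 0.8 kcal/mol, outside the rule's 0.6 kcal/mol; the pentafluorophenyl member stays the lower member, at M06-2X/def2-TZVP and at ωB97M-V/def2-TZVP.

How often such an estimate holds was counted on some computed cases of the class; for further cases it may hold less often.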